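`O=[c:6]1[o:4][c:5](C2CC2)[n:8][s:3]1`

A: Start with the ring, which has five atoms: S3, C6, O4, C5 and N8. A cyclopropyl group sits on C5, so C5 carries that group, O4 and N8. C6 carries an exocyclic carbonyl oxygen and is bonded to S3 and O4 as well.

B: So C6 has three heteroatoms on it, and S3 is bonded to C6 and N8. What does the step do with these atoms?

A: Written out, the reaction is `O=[c:6]1[o:4][c:5](C2CC2)[n:8][s:3]1>>O=[C:6]=[O:4].C1CC1[C:5]#[N+:8][S-:3]`.

B: Then C5-O4 breaks, and S3-C6 breaks. Those are the two ring bonds on either side of the C6-O4 unit, so the ring is cut in two places.

A: Yes. C6 departs with O4 and the carbonyl oxygen as carbon dioxide, where C6-O4 is drawn as a double bond. C5, N8 and S3 stay joined as an open chain, with the cyclopropyl group at its carbon end.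

B: What does that second product look like as drawn?

A: It is a nitrile sulfide. C5-N8 is drawn as a triple bond, N8 bears a formal positive charge, and S3 bears a formal negative charge. S3 is terminal and bonded to N8 alone. The three-membered ring of the cyclopropyl group stays intact on C5.

B: Does any pair of atoms become bonded that was apart in the reactant?

A: Every bonded pair in the products is already bonded in the reactant, so two bonds break and none forms.

B: How high is the barrier to this fragmentation?

A: No structure was relaxed in a solvent: each number there rests on single points at the gas-phase geometries and is set against the gas phase; energies are electronic, at B3LYP-D3(BJ)/def2-SVP, the barrier counted from the minimum at the reactant end of the path; 0.5 kcal/mol or less counts as about the same. The calculation finds a barrier of 33.5 kcal/mol in the gas phase for the fragmentation.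

B: For acetonitrile, the conductor-like model lowers the barrier by 3.5 kcal/mol; SMD lowers it by 3.8 kcal/mol. For toluene, the conductor-like model lowers the barrier by 1.8 kcal/mol; SMD lowers it by 1.9 kcal/mol.

A: Of the two solvents in the conductor-like model, acetonitrile gives the lower barrier, by 1.7 kcal/mol.

B: Charges are IAO charges.

A: The labelled atoms are S3, O4, C5, C6 and N8, the ring atoms of the reactant as drawn; C5-O4 and S3-C6 break, while C5-N8 and C6-O4 gain bond order. At the transition state the labelled atoms bear 0.22 e less charge, signs aside, than at the reactant end of the path.

B: Take 100 steps computed alike whose labelled atoms bear over 0.10 e less charge, signs aside, at the transition state: acetonitrile in the conductor-like model lowers the barrier in 31 of them, leaves it about the same in 35 and raises it in 34; this step is among the 31 with the lower barrier; in SMD acetonitrile lowers this step's barrier.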